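What has to be made and broken in `[N-:2]=[N+:1]=[O:3].COCC[C:4]#[CH:5]>>COCC[c:4]1[o:3][n:1][n:2][cH:5]1`?

As drawn, from left to right, this step is a 1,3-dipolar cycloaddition of nitrous oxide to an alkyne. The two bonds to make are O3-C4 and N2-C5, and no bond breaks as drawn. Nitrous oxide is a chain of three atoms: N1 stands in the middle and carries the formal plus charge, N2 at one end carries the formal minus charge, and O3 stands at the other end. The alkyne is a terminal one: C5 carries its hydrogen and takes N2, while C4 carries a two-carbon chain ending in a methoxy group and takes O3. The product is a five-membered ring of O3, N1, N2, C5 and C4. In it O3-N1 drops to a single bond, and C4-C5, a triple bond in the alkyne, is a ring bond.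

Every structure stays as optimised in the gas phase; a solvent model changes the energy alone; every barrier is taken from the separated molecules; all barriers rest on electronic energies from B3LYP-D3(BJ)/def2-SVP. For this step the calculation gives a barrier of 22.9 kcal/mol in the gas phase and of 23.9 kcal/mol in a conductor-like polarizable continuum model of toluene: a change of +1.0 kcal/mol. Taking the 99 counted steps of the class together, the median shift of the barrier is +1.0 kcal/mol; eight of ten lie between +0.8 kcal/mol and +1.3 kcal/mol; this step belongs to those counted and lies within that span. For a further step that belongs to this class, its barrier in the gas phase plus 1.0 kcal/mol stands for the one in the conductor-like model of toluene; the margin that goes with the estimate is 0.3 kcal/mol, the farthest that the span runs from its median; no error of a continuum model is in that margin, only the spread of the shift. Put to this step, the rule gives 22.9 kcal/mol plus 1.0 kcal/mol, or 23.9 kcal/mol: to the tenth the barrier computed in the conductor-like model of toluene; had nothing been added, 1.0 kcal/mol would lie between the two.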